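The forecaster could see two drawn structures, the list of bonds that change, and the method that would be used. It could see no geometry of the saddle point, no energy and no bond order. The starting molecule is `C/[C:7](N[C:3](=O)[OH:5])=[CH:6]/O`, and the step turns it into `C[C@@:7]1([CH:6](O)[OH:5])N[C:3]1=O`.

What must happen can be read off these drawings. C3 carries a carbonyl oxygen, the nitrogen and the hydroxyl oxygen O5. C7 bears the methyl group and the same nitrogen, and it is joined by a double bond to C6, which carries a hydroxyl group of its own. C3-C7 forms, so a three-membered ring of C3, nitrogen and C7 closes. C3-O5 breaks and C6-O5 forms, so the hydroxyl group passes from C3 to C6, which ends with two hydroxyl groups. C7-C6 drops to a single bond.

How high would the climb be? The forecaster reasoned that closing a three-membered ring containing an acyl carbon should be costly. It thought that the hydroxyl group on a carbonyl carbon would leave unwillingly, and it expected the barrier to be large for both reasons.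

Where would the saddle point lie? The forecaster expected the product to stand high above the reactant. It reasoned that the transition state should therefore look like the product, that is, late.

What would the two bonds to O5 look like there? The forecaster pictured the bond from C3 to O5 as already stretched a good deal. It expected the new bond from C6 to O5 to be under way yet longer than an ordinary single bond, and it guessed that this forming distance would be the longer of the two.

Now to the optimised structures, beginning with geometry. The reacting atoms C3, C7, C6 and O5 form a ring of four atoms at the transition state. In the starting minimum the calculation has C3-O5 measuring 1.33 Å at the reactant end of the path. At the saddle point the breaking bond appears as C3-O5 measuring 1.63 Å at the transition state. The forecast of 1.95 Å for C3-O5 is 0.32 Å longer than the calculated value.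

The forming bond to the same oxygen comes next. The saddle point shows C6-O5 measuring 1.92 Å, and the path ends with C6-O5 measuring 1.39 Å at the product end of the path. On this distance, the blind forecast of 2.05 Å for C6-O5 at the transition state is 0.13 Å longer than the calculated value and counts as a hit.

The ring-closing bond was given no length by the forecaster. The computed structure has C3-C7 measuring 1.57 Å, against C3-C7 measuring 1.47 Å at the product end of the path.

How far has each bond come? A convention is needed: by bond order is meant the Wiberg bond order in the IAO basis, by charge the IAO charge, at B3LYP-D3(BJ)/def2-SVP. For the ring closure, C3-C7 has covered 74% of the way to its product bond order at the transition state. For the departing hydroxyl group, C3-O5 has covered 46% of the way to its product bond order, and for its arrival at the other carbon, C6-O5 has covered 40% of the way to its product bond order. The former double bond shows a bond order of 1.11 for C7-C6. As for the sequence, along the path C3-C7 changes before C6-O5, while along the path C3-O5 and C6-O5 change together. Along the path the bonds change in one stage. Over the whole set, on average the three forming and breaking bonds stand at 53% of their change in bond order at the transition state. Regarding the place of the saddle point: the blind forecast that the transition state would be late does not hold: the saddle point is central.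

What remains is the energy. One more convention: energies are given in electronic energy at ωB97M-V/def2-TZVP//B3LYP-D3(BJ)/def2-SVP in the gas phase, unless something else is named, and a barrier is counted from the minimum at the reactant end of the path. Between the two minima the calculation finds a 30.3 kcal/mol reaction energy in electronic energy between the minima at the two ends of the path at ωB97M-V/def2-TZVP//B3LYP-D3(BJ)/def2-SVP in the gas phase. The climb to the four-membered saddle point comes out as an 86.4 kcal/mol barrier in electronic energy above the minimum at the reactant end of the path at ωB97M-V/def2-TZVP//B3LYP-D3(BJ)/def2-SVP in the gas phase. The blind forecast of 58.0 kcal/mol for the barrier in electronic energy above the minimum at the reactant end of the path at ωB97M-V/def2-TZVP//B3LYP-D3(BJ)/def2-SVP in the gas phase lies 28.4 kcal/mol under the calculated value.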